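The 4-pyridyl member is drawn as `C[C@@H:9]1[C:7](=O)[CH:5]=[C:6]1c1ccncc1>>C/[CH:9]=[C:6](/c1ccncc1)[CH:5]=[C:7]=O`, the pentafluorophenyl member as `C[C@@H:9]1[C:7](=O)[CH:5]=[C:6]1c1c(F)c(F)c(F)c(F)c1F>>C/[CH:9]=[C:6](/c1c(F)c(F)c(F)c(F)c1F)[CH:5]=[C:7]=O`.

Each of the two reactions drawn here, read from left to right, is an electrocyclic ring opening of a cyclobutenone to a vinylketene.

What stays the same in both reactions is the core of the reactant: a four-membered carbon ring with a ketone on one ring carbon, a double bond between two others, and a methyl group and a hydrogen on the remaining, saturated one. In the labels, C7 is the carbonyl carbon, C5 bears one hydrogen and is double-bonded to C6, and C9 carries the methyl group and is bonded to both C6 and C7. One bond breaks: C7-C9, and with it the ring opens. C7-C5 rises to a double bond. C5-C6 drops to a single bond. C6-C9 rises to a double bond. The group that differs stands on C6: in the 4-pyridyl member a pyridine ring joined through the carbon opposite its nitrogen, in the pentafluorophenyl member a six-membered carbon ring with fluorine on each of its five other positions. C6 is itself a reacting atom. It neither gains nor loses a neighbour, its bonds to C5 and C9 change order, and it stands next to C9, one end of the bond that breaks. Each product is an open chain in which the ketene unit of C5, C7 and oxygen hangs on C6, and the methyl group stands at the chain's end on C9.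

A barrier means, for both members, the height above the reactant at its lowest located minimum; every barrier below is an electronic energy in the gas phase; at 1.0 kcal/mol or less a gap counts as too close to call; the energies at both levels rest on the geometries optimised at B3LYP-D3(BJ)/def2-SVP.

At B3LYP/def2-SVP the barrier is 28.9 kcal/mol for the 4-pyridyl member and 31.3 kcal/mol for the pentafluorophenyl member; between the two lies a gap of 2.4 kcal/mol, the 4-pyridyl member being the lower.

The barriers at B3LYP-D3(BJ)/def2-SVP are 28.4 kcal/mol for the 4-pyridyl member and 30.7 kcal/mol for the pentafluorophenyl member; the gap is 2.3 kcal/mol, and the lower barrier is the 4-pyridyl member's.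

Set against B3LYP/def2-SVP, B3LYP-D3(BJ)/def2-SVP moves the 4-pyridyl member's barrier by -0.5 kcal/mol and the pentafluorophenyl member's by -0.6 kcal/mol; with its sign, as the pentafluorophenyl member's barrier less the 4-pyridyl member's, the gap reads +2.4 kcal/mol and then +2.3 kcal/mol: a move of 0.1 kcal/mol.

Over 350 counted pairs, made of 307 reactions of this class, a barrier's move has a median size of 0.6 kcal/mol, a gap's move one of 0.3 kcal/mol, and eight of ten gaps move by no more than 0.7 kcal/mol; 221 of the pairs have a gap that is called at B3LYP/def2-SVP: at B3LYP-D3(BJ)/def2-SVP the order is kept in 211 of these, turned round in none and too close to call in 10; this pair is among those counted.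

Turning to a further pair of the class, what the gap is at B3LYP/def2-SVP serves as the estimate at B3LYP-D3(BJ)/def2-SVP, and 0.7 kcal/mol is what eight of ten keep within; a barrier by itself moves by 0.6 kcal/mol in the median, at least twice as far as a gap (0.3 kcal/mol); how true either level is lies outside these numbers.

With 0.1 kcal/mol, the move of this pair's gap lies within the 0.7 kcal/mol that eight of ten keep; the pair's order holds: the 4-pyridyl member has the lower barrier at B3LYP/def2-SVP and at B3LYP-D3(BJ)/def2-SVP.

How often such an estimate holds was counted on some computed cases of the class; for further cases it may hold less often.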